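What can anyone know from the drawing alone? The forecaster saw the structures, the bonds that change, the level and the medium, and it saw no number of the calculation. The reaction as drawn is `[H]/N=[C:2](/C)[NH2:3].C=[C:9](C)[C:8](C)=O>>C[C:8](=O)[NH2:3].[H]/N=[C:2](/C)[C:9](=C)C`. Here partner A is `C=[C:9](C)[C:8](C)=O`, which bears C8 and C9, and partner B is `[H]/N=[C:2](/C)[NH2:3]`, which bears C2 and N3. Read from the structures, C9-C2 forms and C8-N3 forms, while C8-C9 breaks and C2-N3 breaks. C8 bears the carbonyl oxygen and a methyl group, C9 bears a methyl group and a methylene end, and C2 bears a methyl group and the doubly bonded nitrogen. The reacting atoms C2, N3, C8 and C9 form a ring of four atoms at the transition state.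

The forecaster reasoned that two single bonds swapping partners around a small ring should be costly. It thought that overlap around the ring would be poor. The forecaster reasoned that the carbonyl oxygen should make C8 electrophilic, and it judged that the geometry of the ring would still dominate the barrier. The forecaster expected C2-N3 to be clearly stretched at the saddle point. It was also expected that C8-N3 would be fairly short already because the electrophilic carbon should help that bond along. The forecaster reasoned that the bonds traded should roughly balance or lie mildly downhill, and it concluded that the transition state should sit near the middle of the path.

What has to be settled at the outset is whether one saddle point connects the two ends. The optimised structure has a single imaginary frequency of 551i cm-1, and along the path the bonds change in one stage. What moves in that mode? C9-C2 makes up 50% of the stretching of the four forming and breaking bonds in the imaginary mode, and C8-C9 makes up 35% of the stretching of the four forming and breaking bonds in the imaginary mode. For the bonds at N3, C2-N3 makes up 10% of the stretching of the four forming and breaking bonds in the imaginary mode, and C8-N3 makes up 5% of the stretching of the four forming and breaking bonds in the imaginary mode.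

Each of those two bonds has a distance to check. For C2-N3 the path opens with a C2-N3 distance of 1.38 Å at the reactant end of the path, and the saddle point has a C2-N3 distance of 1.58 Å at the transition state. The forecast of 1.95 Å for C2-N3 came out 0.37 Å too long. Now the bond from N3 to C8. The product end of the path has a C8-N3 distance of 1.35 Å at the product end of the path, and the saddle point has a C8-N3 distance of 1.57 Å at the transition state. The forecast of 1.75 Å for C8-N3 came out 0.18 Å too long. What of the two carbon bonds? The saddle point has a C8-C9 distance of 2.10 Å and a C9-C2 distance of 1.92 Å.

Distances alone leave open how far each bond has come, and that needs a measure of bonding. The charges are IAO charges and the bond orders are of Wiberg's kind, in the IAO basis, at B3LYP-D3(BJ)/def2-SVP. The bond order of C8-C9 at the transition state, 0.33, is smaller than that of C2-N3, 0.76, and the bond order of C9-C2 at the transition state, 0.50, is smaller than that of C8-N3, 0.77. Measured against both ends of the path, C8-C9 has made 67% of its change in bond order at the transition state, and C2-N3 has made 35% of its change in bond order. C8-N3 has made 60% of its change in bond order, and C9-C2 has made 49% of its change in bond order. At the transition state, C8-N3 is further along than C2-N3, and along the path C8-N3 changes before C2-N3. The four forming and breaking bonds have made 53% of their change in bond order on average at the transition state, with a synchronicity of 0.86 at the transition state. The blind forecast that the transition state would be central holds: this is a central transition state.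

Which way does charge go at that point? Partner B has given up 0.17 e of charge at the transition state, and partner A has taken up 0.17 e of charge at the transition state. Of the frontier orbitals, the gap from the HOMO of partner B to the LUMO of partner A at B3LYP-D3(BJ)/def2-SVP, 4.8 eV, is smaller than the gap from the HOMO of partner A to the LUMO of partner B at B3LYP-D3(BJ)/def2-SVP, 7.9 eV.

What remains is the price of all this. Unless something else is named, an energy here is an electronic energy at M06-2X/def2-TZVP on geometries from B3LYP-D3(BJ)/def2-SVP in the gas phase, and a barrier is counted from the complex of the two partners. Bending the partners into their saddle-point shapes costs energy: the electronic distortion energy of partner B at B3LYP-D3(BJ)/def2-SVP in the gas phase, 34.0 kcal/mol, is smaller than that of partner A, 69.4 kcal/mol. Against that cost stands an electronic interaction energy of -30.4 kcal/mol between the two distorted partners at the transition state at B3LYP-D3(BJ)/def2-SVP in the gas phase. The step from end to end comes with a reaction energy of -9.9 kcal/mol in electronic energy between the minima at the two ends of the path at M06-2X/def2-TZVP//B3LYP-D3(BJ)/def2-SVP in the gas phase. How high is the crossing? With the saddle point and the minima on both sides kept as optimised at B3LYP-D3(BJ)/def2-SVP, the barrier in electronic energy above the complex of the two partners in the gas phase comes to 82.5 kcal/mol at B3LYP-D3(BJ)/def2-SVP, 86.4 kcal/mol at ωB97M-V/def2-TZVP and 85.3 kcal/mol at M06-2X/def2-TZVP. The blind forecast of 52.0 kcal/mol for the barrier in electronic energy above the complex of the two partners at M06-2X/def2-TZVP//B3LYP-D3(BJ)/def2-SVP in the gas phase came out 33.3 kcal/mol too low.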